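Student: What happens when the isopropyl radical meets this substituted alkene, and how high does the barrier lie?

Tutor: Begin with the groups around the reacting atoms in `CC(=O)O[C@@H]([C:6](C(=O)c1ccc(cc1)OC)=[CH2:8])C1CCCCC1.C[CH:1]C>>O(C)c1ccc(C([C:6]([CH2:8][CH:1](C)C)[C@H](OC(C)=O)C2CCCCC2)=O)cc1`. C8 is a methylene carbon: it carries two hydrogens and nothing else besides its double bond to C6. C6 carries no hydrogen. It holds a carbonyl group, joined in turn to a benzene ring with a methoxy group, and a stereocentre that bears an acetoxy group and a cyclohexyl ring. C1 is the radical carbon of the partner, and it holds two methyl groups.

The change drawn is an addition of a carbon radical to the methylene carbon of an alkene that bears a carbonyl group.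

Now the bonds. C8-C1 forms. C8-C6 drops to a single bond. In the product, the radical carbon is C6, next to the carbonyl group.

That leaves some open questions. How far apart are C8 and C1 at the saddle? How long is C8-C6 in that same structure? The optimised saddle point has C8-C1 of length 2.35 Å in the transition structure and C8-C6 at 1.35 Å in the transition state. Beside these stand C8-C6 at 1.33 Å at the path's reactant end and C8-C6 at 1.49 Å at the product end of the path. The new bond comes to C8-C1 at 1.55 Å at the path's end.

What remains is the height of the barrier and the energy of the whole step. As for those two questions, gas-phase electronic energy is meant, counted from the two partners' complex. OrbMol v2 (a neural network potential) provided both geometries and energies. The climb to the saddle point comes out as a barrier of 3.6 kcal/mol. For the whole step, the computation returns a reaction energy that comes to -31.6 kcal/mol from one end of the path to the other. The start is one located arrangement of the partners, in one conformer, which need not be the lowest. The potential mimics ωB97M-V/def2-TZVPD.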